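`N[C:5](=O)[N:8](O)N[CH:3]=[O:7]`

You have to make the bonds N8-C3 and C5-O7 and break the bond N8-C5 in this reaction: `N[C:5](=O)[N:8](O)N[CH:3]=[O:7]>>N[C:5](=O)[O:7][C@@H:3]1N[N:8]1O`. The steps classed with this one are steps that start from one molecule, taken from two public data sets and computed anew; they share one pattern of bonds with it: a carbon-nitrogen bond forms, a carbon-oxygen bond forms, a carbon-nitrogen bond breaks and a carbon-oxygen double bond becomes a single bond. Of a structure only the changing bonds, and which of them have an atom in common, decide on membership; 9 non-hydrogen atoms is the largest member's size.

What do you have on the left? One open-chain molecule. N8 carries a hydroxyl group, the carbonyl carbon C5 and a nitrogen that bears one hydrogen. That nitrogen is also bonded to C3, the carbon of a formyl group, whose doubly bonded oxygen is O7. C5 carries an amino group and a carbonyl oxygen of its own.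

Now, which bonds change, and between which atoms? N8 and C3 are both bonded to that one nitrogen, and the new bond N8-C3 forms between them. O7 gains a partner in C5: the new bond C5-O7 forms. N8-C5 breaks, and C3-O7 drops to a single bond. At the saddle point the reacting atoms N8, C3, O7 and C5 form a ring of four atoms.

And what is new in the product? A ring of three atoms, made up of C3, N8 and the nitrogen that links them. C3 now bears O7 and a hydrogen besides its two ring nitrogens, and C5 now bears O7, its amino group and its carbonyl oxygen.

The two barriers are taken from the minimum at the reactant end of the path; one level serves throughout, B3LYP-D3(BJ)/def2-SVP in the gas phase, for geometries and harmonic frequencies too; in this class one molecule passes through the saddle point. No vibration is ever at rest; what all of them keep at absolute zero is the zero-point energy, and its change enters the barrier. This step's barrier: 74.3 kcal/mol in electronic energy, 73.5 kcal/mol with zero-point energy; the correction is -0.8 kcal/mol. 104 of this class's steps give a median correction of -1.8 kcal/mol; their middle four fifths span -3.2 kcal/mol to -0.8 kcal/mol; the step told here lies at the upper end of that range. For a further step of the class: its electronic barrier less 1.8 kcal/mol, margin 1.4 kcal/mol: enough in at least four of five counted steps. The rule's answer for this step is 72.5 kcal/mol, the calculated barrier 73.5 kcal/mol; they part by 1.0 kcal/mol: inside the margin.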